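Let us begin with what the forecaster had in front of it and what it lacked. It had the structures, the bonds that change, the level and the medium; every number of the calculation stayed hidden from it. We put the same drawing on the board: `C[S@:7]([CH2:2][C:5](Cl)=[CH2:4])=[N:3]C(=O)c1ccoc1>>C[S:7][N:3](C(=O)c1ccoc1)[CH2:4][C:5](Cl)=[CH2:2]`. The step drawn here, read from left to right, is a [2,3] rearrangement of an allyl sulfilimine to an N-allyl sulfenamide.

We read the left side slowly. Sulfur S7 carries a methyl group, the methylene carbon C2 and a double bond to N3, and N3 carries the furoyl group through its carbonyl carbon. C2 is joined to C5, which bears the chlorine, and C5 is double bonded to the terminal methylene C4. On the right side N3 holds S7, the furoyl group and C4. So C4-N3 forms, C2-S7 breaks, C5-C2 rises to a double bond, and C4-C5 and S7-N3 each drop to a single bond. The methyl group on sulfur and the furan ring stay as drawn.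

What should all that cost? The forecaster reasoned that the furoyl group delocalizes the nitrogen lone pair, which should lower its nucleophilicity and push the barrier up. It expected the chlorine on C5 to disfavor slightly the cationic character developing at the allyl fragment. The forecaster judged that the barrier should not go up dramatically. The forecaster reasoned that a strong carbon-nitrogen single bond in place of the polarized sulfur-nitrogen linkage (a mistake, since that linkage survives as a single bond and the bond lost is C2-S7) should make the step clearly exothermic. From that it concluded that the transition state should come early. The forecaster expected C2-S7 to be stretched modestly and C4-N3 to be still long. It guessed one value for the barrier and one for each of the two distances.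

Now we turn to the calculation, and we fix its convention on the board. The level is ωB97M-V/def2-TZVP//B3LYP-D3(BJ)/def2-SVP in the gas phase, the energies are given in electronic energy with zero-point energy and a barrier is counted from the reactant at its lowest located minimum, unless something else is named. The search ends at a saddle point with a single imaginary frequency of 255i cm-1. The climb to that point comes out as a 24.4 kcal/mol barrier above the reactant at its lowest located minimum, in electronic energy with zero-point energy at ωB97M-V/def2-TZVP//B3LYP-D3(BJ)/def2-SVP in the gas phase. The blind forecast of 22.0 kcal/mol for the barrier in electronic energy with zero-point energy above the reactant at its lowest located minimum at ωB97M-V/def2-TZVP//B3LYP-D3(BJ)/def2-SVP in the gas phase was 2.4 kcal/mol too low. For the step as a whole the calculation has a -16.1 kcal/mol reaction energy between the reactant and the product, each at its lowest located minimum, in electronic energy with zero-point energy at ωB97M-V/def2-TZVP//B3LYP-D3(BJ)/def2-SVP in the gas phase.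

Next comes the geometry, bond by bond, with the breaking bond on the left of the board. Its path starts with C2-S7 at 1.88 Å at the reactant end of the path and arrives at C2-S7 at 2.41 Å at the transition state. The forecast of 2.30 Å for C2-S7 was 0.11 Å too short, which counts as a hit. On the right of the board goes the forming bond. We note its goal, C4-N3 at 1.46 Å at the product end of the path, and then its place at the saddle point, C4-N3 at 2.30 Å at the transition state. The forecast of 2.25 Å for C4-N3 was 0.05 Å too short, which counts as a hit.

Distances give us one view of these bonds, and we want the electrons as well. Bond orders are Wiberg bond orders in the IAO basis and charges are IAO charges, at B3LYP-D3(BJ)/def2-SVP. Sulfur and nitrogen are the atoms to watch. The reactant end has S7 with a charge of 0.86 e at the reactant end of the path and N3 with a charge of -0.69 e. The saddle point has S7 with a charge of 0.58 e at the transition state and N3 with a charge of -0.55 e.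

Now the bond orders at that same point. The two bonds on the board carry a C4-N3 bond order of 0.27 and a C2-S7 bond order of 0.41. The allyl frame carries a C5-C2 bond order of 1.39 and a C4-C5 bond order of 1.51.

How far has each bond come? C4-N3 has covered 27% of the way to its product bond order, while C2-S7 has covered 51% of the way to its product bond order. Along the path C4-N3 lags behind C2-S7. The pair shows a synchronicity of 0.69 at the transition state. Along the path the bonds change in one stage.

What does the reaction mode do with the two bonds? C4-N3 makes up 61% of the stretching of the two forming and breaking bonds in the imaginary mode, and C2-S7 makes up 39% of the stretching of the two forming and breaking bonds in the imaginary mode.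

Last comes the position of the saddle point on the path. The two forming and breaking bonds have made 39% of their change in bond order on average at the transition state. The blind forecast that the transition state would be early holds: the transition state is early.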